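Trifluoromethyl member: `C[C:3]1=[C:10](C)[C@@H:11]2[CH:5]=[C:6](C(F)(F)F)[C@H:9]1[C:2](=O)[O:1]2>>O=[C:2]=[O:1].C[c:3]1[cH:9][c:6](C(F)(F)F)[cH:5][cH:11][c:10]1C`. Methoxy member: `CO[C:6]1=[CH:5][C@@H:11]2[O:1][C:2](=O)[C@H:9]1[C:3](C)=[C:10]2C>>CO[c:6]1[cH:5][cH:11][c:10](C)[c:3](C)[cH:9]1.O=[C:2]=[O:1]`. The pair shown is made of two reactions of a single class: from left to right as drawn, a retro-Diels-Alder loss of carbon dioxide from the bicyclic adduct of a 2-pyrone and an alkyne each time.

Single change between the two structures: the group on C6, a trifluoromethyl group in the trifluoromethyl member and a methoxy group in the methoxy member. Left-hand side, both members: one bicyclic lactone with C9 and C11 as bridgeheads. Three bridges link them: C6 and C5 joined by a double bond, C3 and C10 joined by a double bond, and the lactone unit, where C2 carries the carbonyl oxygen and is bonded to C9, and O1 is bonded to C11. Right-hand side: two molecules, carbon dioxide, which holds C2 and O1, and a benzene ring made of C3, C9, C6, C5, C11 and C10. Bonds gone: C9-C2 and C11-O1, so two bonds break. No atom pair is newly bonded on the right; what changes there is bond type. O1-C2 rises to a double bond. C9-C6, C9-C3, C5-C11 and C11-C10, drawn single on the left, are bonds of the benzene ring on the right, and so are C6-C5 and C3-C10, drawn double on the left. Position of the group, left: on C6, an atom of the C6-C5 double bond and a direct neighbour of C9, the carbon that loses C2. C11, the other carbon that loses a bond, is bonded to C5, the other neighbour of C6. Position of the group, right: on the ring carbon C6, between C9 and C5.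

The structures of reactants and products were optimised once, in the gas phase, and both media use them; one definition serves both members: right-hand side less left-hand side, taken between the separate, relaxed molecules of the two sides; lower means more negative or less positive, and a lower member is named only where the two differ by more than 1.0 kcal/mol; the four reaction energies are electronic energies, computed at B3LYP-D3(BJ)/def2-SVP. The trifluoromethyl member has a reaction energy of -45.0 kcal/mol in the gas phase, the methoxy member one of -41.9 kcal/mol: the trifluoromethyl member is lower in reaction energy by 3.1 kcal/mol. In a conductor-like polarizable continuum model of toluene the trifluoromethyl member shows a reaction energy of -43.4 kcal/mol, the methoxy member one of -40.2 kcal/mol; the trifluoromethyl member's reaction energy is the lower of the two, by 3.2 kcal/mol. Run the methoxy member's reaction forwards and the trifluoromethyl member's backwards, on paper: the energy of that exchange is the methoxy member's reaction energy less the trifluoromethyl member's. The shifts from the gas phase to the conductor-like model of toluene are +1.6 kcal/mol (the trifluoromethyl member) and +1.7 kcal/mol (the methoxy member): the difference goes from +3.1 kcal/mol to +3.2 kcal/mol, a change of 0.1 kcal/mol. For this class the count runs over 326 pairs, which draw on 245 reactions: a reaction energy shifts by 1.6 kcal/mol in the median, a difference by 0.1 kcal/mol (sizes only); eight in ten differences change by 0.3 kcal/mol at most; of 247 pairs with a lower member in the gas phase, that member is still the lower in the conductor-like model of toluene in 239, the other one in none, and the call is too close in 8; this pair was itself counted. On a further pair from this class, the difference in the conductor-like model of toluene can be put equal to the one in the gas phase, a rule that is off by 0.3 kcal/mol or less eight times out of ten; in 239 of the 247 ranked pairs the lower member stays the same; for a single reaction energy the median shift is 1.6 kcal/mol, two times the difference's 0.1 kcal/mol or more; the accuracy of the continuum model is not what these counts test. This pair's own difference changes by 0.1 kcal/mol between the two settings, within the rule's 0.3 kcal/mol; the ranking is the same both times: the trifluoromethyl member lies lower in the gas phase and in the conductor-like model of toluene.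

How often such an estimate holds was counted on some computed cases of the class; for further cases it may hold less often.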